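Which bonds change in the step `O=[C:4]1[C@H:11]2[CH:1]=[C:9](C(F)(F)F)[C@@H:10]([O:3]1)[CH:6]=[C:5]2C(F)F>>O=[C:4]=[O:3].FC(F)[c:5]1[cH:11][cH:1][c:9](C(F)(F)F)[cH:10][cH:6]1`, and how high is its barrier?

As drawn, from left to right, this step is a retro-Diels-Alder loss of carbon dioxide from the bicyclic adduct of a 2-pyrone and an alkyne.

C10 is a bridgehead carbon that bears one hydrogen and the ring oxygen O3, and its neighbour C9 carries the trifluoromethyl group. C11, the other bridgehead, bears one hydrogen and the lactone carbonyl carbon C4, and its neighbour C5 carries the difluoromethyl group. C4 has a double bond to its exocyclic oxygen and a single bond to O3. Three bridges of two atoms each join C10 and C11: the lactone bridge of O3 and C4, the alkene bridge of C9 and C1, and the alkene bridge of C6 and C5. C1 and C6 each bear one hydrogen. Each of the rings of the bicycle has six members.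

Two bonds break: C11-C4 and C10-O3. The lactone bridge leaves as carbon dioxide, in which O3-C4 rises to a double bond and C4 now bears two doubly bonded oxygens. The six carbons C5, C11, C1, C9, C10 and C6 form a new benzene ring: C11-C1, C11-C5, C9-C10 and C10-C6 gain double-bond character, and C1-C9 and C5-C6, drawn double in the reactant, become bonds of that ring. C10 and C11 each now bear one hydrogen and two ring neighbours, and the trifluoromethyl group on C9 stands para to the difluoromethyl group on C5.

Barriers from the reactant at its lowest located minimum, in electronic energy, in the gas phase, on geometries optimised at B3LYP-D3(BJ)/def2-SVP. Between B3LYP-D3(BJ)/def2-SVP and B3LYP-D3(BJ)/def2-TZVP this step's barrier moves by -1.5 kcal/mol: from 15.6 kcal/mol to 14.1 kcal/mol. Among the 357 steps of its class computed alike the median move is -1.6 kcal/mol; between -2.0 kcal/mol and -1.3 kcal/mol lie eight of ten: this step lies inside that span. What to allow for on a next step of this class computed alike: 0.4 kcal/mol around the barrier at B3LYP-D3(BJ)/def2-SVP with the class's median added, as in eight of ten or more of these steps. If nothing is added, this step's barrier at B3LYP-D3(BJ)/def2-SVP is 1.5 kcal/mol off the one at B3LYP-D3(BJ)/def2-TZVP; once the median is added the distance is 0.1 kcal/mol (the sum: 14.0 kcal/mol): within the allowance. The 357 steps counted include this step.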